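`C=C(NC)[C:5](O)=[O:8].[H][H]`

C5 is a carboxyl carbon: it bears a hydroxyl group, the doubly bonded oxygen O8 and an alkene carbon, which in turn carries a methylamino group and a terminal methylene. The reaction as drawn is `C=C(NC)[C:5](O)=[O:8].[H][H]>>C=C(NC)[CH:5](O)[OH:8]`. Its class: steps of two public data sets, computed anew, in which bonds between the same elements form, break and change their order in the same pattern. The acid `C=C(NC)[C:5](=[O:8])O` is an acrylic acid with the methylamino group on the carbon next to the carboxyl group, and the nitrogen of that group bears one methyl group and one hydrogen. Its partner `[H][H]` is dihydrogen, the two atoms Ha and Hb joined by a single bond. All three species as drawn are neutral, and none contains a ring. O8 bears no hydrogen in the acid, and C5 bears none either. The dihydrogen molecule adds across the carbonyl group of the acid. Ha-Hb breaks. C5-Hb forms, O8-Ha forms, and C5-O8 drops to a single bond. At the saddle point C5, O8, Ha and Hb form a ring of four atoms. The alkene, the methylamino group and the hydroxyl group already on C5 stand outside that ring and appear unchanged in the drawn product. The product `C=C(NC)[CH:5](O)[OH:8]` is a geminal diol: C5 now bears Hb and two hydroxyl groups, the one it already had and the new one of O8 and Ha, beside the alkene carbon, which keeps its methylamino group and its methylene. Electronic energies in the gas phase, barriers from the separated molecules; both levels on geometries from B3LYP-D3(BJ)/def2-SVP. This step's barrier reads 72.6 kcal/mol at B3LYP/def2-SVP and 70.4 kcal/mol at B3LYP-D3(BJ)/def2-SVP, a move by -2.2 kcal/mol. In its class, 44 steps computed alike, the same change comes to -2.2 kcal/mol in the median and to between -2.7 kcal/mol and -1.7 kcal/mol in eight of ten: this step lies inside that span. What to allow for on a next step of this class computed alike: 0.5 kcal/mol around the barrier at B3LYP/def2-SVP with the class's median added, as in eight of ten or more of these steps. For this step too the sum came within the allowance: 70.4 kcal/mol, 0.0 kcal/mol from its barrier at B3LYP-D3(BJ)/def2-SVP; taken as it is, the barrier at B3LYP/def2-SVP misses that at B3LYP-D3(BJ)/def2-SVP by 2.2 kcal/mol; this step is one of the 44 steps counted.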